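`CC(=O)c1ccc([C:2]#[N+:7][N-:6][CH:4]=[C:9](C)[CH3:1])cc1`

The bonds to be made and broken are H1-C2, which forms, and H1-C1, which breaks, in the step `CC(=O)c1ccc([C:2]#[N+:7][N-:6][CH:4]=[C:9](C)[CH3:1])cc1>>CC(=O)c1ccc(/[CH:2]=[N:7]/[N:6]=[CH:4]\[C:9](C)=[CH2:1])cc1`. As drawn, from left to right, this step is a [1,6] shift of hydrogen from a methyl group, cis to the dipole on the far carbon of the vinyl group, to the nitrile carbon of an N-vinyl nitrile imine, giving an azine. This shift is one of two rival steps of this nitrile imine, and this calculation does not show it to beat the other, ring closure to a 4H-pyrazole.

The reactant is a neutral molecule drawn with separated formal charges: N7 carries the positive charge and N6 the negative one, in the chain C2, N7, N6, C4, C9. C2 is triply bonded to N7 and has one further bond, to a six-membered benzene ring, and that ring bears an acetyl group in the position para to C2. N6 is singly bonded to N7 and to C4. C4 carries one hydrogen and is doubly bonded to C9. C9 carries two methyl groups: C1 is the carbon of one of them, with H1 among its three hydrogens, and the other methyl group has no label.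

The product is an azine drawn with no formal charges. C2 bears the former H1 and the benzene ring, and N7-C2 is drawn as a double bond. N7 and N6 are joined by a single bond in the drawing. C4-N6 rises to a double bond, and C9-C4 drops to a single bond. C1, with H1 gone, is a methylene end, and C1-C9 rises to a double bond. Beside that double bond, C9 bears the unlabelled methyl group.

One set of geometries, optimised at B3LYP-D3(BJ)/def2-SVP, serves both levels; the energies are electronic, in the gas phase; by reaction energy is meant the difference between the reactant and the product, each at its lowest located minimum. At M06-2X/def2-TZVP this step's reaction energy is -21.6 kcal/mol; at ωB97M-V/def2-TZVP it is -26.4 kcal/mol; the shift is -4.8 kcal/mol. Within the class, over 99 counted steps, the shift has its median at -3.7 kcal/mol; -5.1 kcal/mol to -2.9 kcal/mol holds eight of ten; among those counted, this step lies inside that span. For a further step of this class, the class's rule gives that step's reaction energy at ωB97M-V/def2-TZVP as the one at M06-2X/def2-TZVP less 3.7 kcal/mol, usually to within 1.4 kcal/mol, as far as that span reaches from the median; such a margin covers the move from one level to the other and says nothing of the error left at the second. This step by the rule: -21.6 kcal/mol less 3.7 kcal/mol comes to -25.3 kcal/mol, against -26.4 kcal/mol at ωB97M-V/def2-TZVP, 1.1 kcal/mol away, inside the margin; without the median shift the two values lie 4.8 kcal/mol apart.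

How often such an estimate holds was counted on some computed cases of the class; for further cases it may hold less often.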